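How far along its path does the saddle point of this step lie, how does that go with the reaction energy, and where does the step stand among its like?

At the reactant end of the path, before any bond has started to change, the two molecules are still unjoined, and the step as drawn is `C=CC[N:9]=[N+:5]=[N-:4].CN(C)[CH:3]=[CH2:8]>>C=CC[N:9]1[N:5]=[N:4][CH2:8][C@H:3]1N(C)C`. The step drawn here, read from left to right, is a 1,3-dipolar cycloaddition of an azide to an alkene.

The azide is `C=CC[N:9]=[N+:5]=[N-:4]`. Its three nitrogen atoms form an unbranched chain, N9, N5, N4, with a formal positive charge on N5 and a formal negative charge on N4, the terminal atom. N9 is the one nitrogen of the chain joined to carbon. It carries an allyl group, a three-carbon chain that ends in a carbon-carbon double bond of its own. One methylene group lies between that double bond and N9, and none of the allyl group's bonds is among those that change.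

The alkene is `CN(C)[CH:3]=[CH2:8]`. Its double bond joins C3 to C8. C3 bears a dimethylamino group and one hydrogen, with the amino nitrogen bonded straight to it. C8 is a methylene end with two hydrogens. The two carbons of the double bond therefore differ: one carries a substituent and the other carries none.

Two bonds form. N9-C3 is a new bond, joining the allyl-bearing nitrogen of the azide to the carbon that bears the dimethylamino group. N4-C8 is a new bond, joining the terminal nitrogen to the methylene end. As drawn, no bond breaks outright. N9-N5 drops to a single bond, and C3-C8 drops to a single bond. N5-N4 stands as a double bond in the drawn azide and in the drawn product.

The product is `C=CC[N:9]1[N:5]=[N:4][CH2:8][C@H:3]1N(C)C`, and it carries no formal charge. In it N9, N5, N4, C8 and C3 make up a ring of five atoms. The allyl group stays on N9, and the dimethylamino group stays on C3, which is drawn as a stereocentre with its one hydrogen. C8 is now a ring methylene group, bonded to N4 and to C3.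

At B3LYP-D3(BJ)/def2-SVP in the gas phase: electronic energies, counted from the complex of the two partners; a bond's progress is the share made of its change in Wiberg bond order between the path's two ends. The barrier comes to 13.2 kcal/mol, the reaction energy to -20.5 kcal/mol. The saddle point has N9-C3 at 2.44 Å (bond order 0.17) and N4-C8 at 1.95 Å (bond order 0.49). There the two forming bonds have come 34% of their way on the mean; in its class, 434 steps computed alike, the median is 35% and eight of ten lie between 26% and 39%: this step lies inside that span. Halved at the median of their reaction energies, -21.0 kcal/mol, these steps show a median of 34% at the saddle points of the more downhill half and of 37% in the other half: in this class the bonds have come less far at the saddle points of the more downhill steps; this step is of the less downhill half. Three classes, computed alike and ordered by their median reaction energies, each with that median and, behind it, the median of how far the bonds have come at its saddle points: 205 steps of the kind a 1,3-dipolar cycloaddition of a nitrile sulfide to an alkyne: -75.4 kcal/mol, 18%; this step's own class, 434 steps: -21.0 kcal/mol, 35%; 382 steps of the kind an azide-tetrazole ring closure: +0.9 kcal/mol, 36%. In this step's class the bonds have come within 9 points of the class's median in eight of ten or more of the steps: so much to allow for on a next step of the class; less far the more downhill that next step is. At the more reliable ωB97M-V/def2-TZVP the median reaction energy for the azide-tetrazole ring closure would be about -5 kcal/mol in place of +0.9 kcal/mol, so over half of the steps counted for it are downhill, not uphill.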